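Which bonds have to be made and which broken, named by their atom labels, on the way across `CC[C:5]#[N+:8][CH2-:1].COC(=O)[C:2]#[N:7]>>CC[C:5]1=[N:8][CH2:1][N:7]=[C:2]1C(=O)OC`?

The step drawn here, read from left to right, is a 1,3-dipolar cycloaddition of a nitrile ylide to a cyano group.

What are the two molecules on the left? The first is the ylide `[CH2-:1][N+:8]#[C:5]CC`. C5 carries an ethyl group, N8 bears a formal positive charge, and C1 is a methylene end with a formal negative charge. The second is the methyl ester `COC(=O)[C:2]#[N:7]`, whose cyano group stands on the carbonyl carbon of the ester. In that cyano group, C2 is the carbon and N7 the nitrogen.

What stands on the right? There is one neutral molecule, `CCC1=NCN=C1C(=O)OC`, a five-membered ring of three carbon atoms and two nitrogen atoms.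

Which bonds are new? Two bonds form. C5-C2 joins the ethyl-bearing carbon of the ylide to the cyano carbon, and C1-N7 joins the methylene end to the cyano nitrogen.

Which bonds are gone? The drawing shows no pair of bonded atoms coming apart, and the change lies in bond multiplicity. C2-N7 is triple on the left and double on the right. The triple bond of the ylide is also drawn double in the ring, and the formal charges on N8 and C1 are gone.

What does the new methylene look like? C1 carries two hydrogens and is bonded to both ring nitrogens, N7 and N8.

The level is B3LYP-D3(BJ)/def2-SVP in the gas phase, for geometries and harmonic frequencies too; the two reaction energies told here are taken between the separate, relaxed molecules of the two sides, as the product side's energy less the reactant side's; the class is one in which two molecules become one; free energies are for ideal gases at 298.15 K, each species at 1 atm. The correction of this step is +18.7 kcal/mol: its reaction energy is -69.4 kcal/mol in electronic energy and -50.7 kcal/mol in free energy. The entropy term alone comes to +14.9 kcal/mol: the product is one molecule where two moved and turned freely, and that motion is now vibration; zero-point energy and thermal enthalpy make up the other +3.8 kcal/mol of the correction. For the 22,021 computed steps of whatever class in which two molecules become one, the largest with 28 non-hydrogen atoms, around a median of +18.1 kcal/mol, four in five of the corrections lie from +16.1 kcal/mol to +19.7 kcal/mol; without a class to go by, the estimate is the electronic reaction energy plus 18.1 kcal/mol, give or take 2.0 kcal/mol. That count is mostly of cycloadditions, though, and a whole class of any kind can lie outside its margin, often at about 15 kcal/mol. In this class by itself 39 steps are counted: a median correction of +18.8 kcal/mol, with four in five from +18.3 kcal/mol to +19.8 kcal/mol; the step told here stands inside that range. Knowing the class sharpens the estimate: add 18.8 kcal/mol to the electronic reaction energy of a further step to reach the one in free energy, margin 1.0 kcal/mol, as far as that range reaches from the median; neither margin says how accurate a reaction energy is at this level: each measures the spread of the correction. On this step, by the count of molecules alone, -69.4 kcal/mol plus 18.1 kcal/mol gives -51.3 kcal/mol, 0.6 kcal/mol from the computed -50.7 kcal/mol: inside the count's margin of 2.0 kcal/mol. By the class's rule the estimate is -69.4 kcal/mol plus 18.8 kcal/mol, or -50.6 kcal/mol: a gap of 0.1 kcal/mol to the computed -50.7 kcal/mol, inside that rule's margin of 1.0 kcal/mol; the nearer estimate is the class's.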